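Let us start with the bonds that have to be made and broken in `COC(=O)[C:5]1=[C:6](c2ccc(Br)cc2)[C@H:1]2O[C@@H:3]1[CH:8]=[CH:7]2>>COC(=O)[C:5]#[C:6]c1ccc(Br)cc1.o1[cH:1][cH:7][cH:8][cH:3]1`. Which bonds go? C1-C6 and C3-C5 break, and those are the two bonds lost outright. Is any bond made between atoms that were apart? None is; every other change is a change of order between atoms already joined. C5 carries the ester group and C6 the bromophenyl ring, and the double bond between them becomes a triple bond. C7-C8 drops to a single bond. C1-C7 and C8-C3 gain double-bond character. And the oxygen bridge between C1 and C3? It stays in place and ends up in the five-membered ring on the right.

The step drawn here, read from left to right, is a retro-Diels-Alder loss of an alkyne from a 7-oxanorbornadiene to a furan.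

Now, where do the structures come from? The saddle point and the minima on both sides were optimised at B3LYP-D3(BJ)/def2-SVP, and each further level you meet today is a single point on those geometries. What stays open, then? How high is the barrier at each level, and how far does each single point stand from the geometry's own level?

Before any energy, you need the convention: barriers are counted from the reactant at its lowest located minimum; unless something else is named they are given in electronic energy, in the gas phase, at B3LYP-D3(BJ)/def2-SVP. Begin with the level of the geometries, where the step has a barrier of 35.6 kcal/mol in electronic energy above the reactant at its lowest located minimum at B3LYP-D3(BJ)/def2-SVP in the gas phase. Now the single points. The first gives a barrier of 37.5 kcal/mol in electronic energy above the reactant at its lowest located minimum at M06-2X/def2-TZVP//B3LYP-D3(BJ)/def2-SVP in the gas phase. The second brings a barrier of 41.4 kcal/mol in electronic energy above the reactant at its lowest located minimum at ωB97M-V/def2-TZVP//B3LYP-D3(BJ)/def2-SVP in the gas phase.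

What about the two ends of the step, with the saddle point left aside? Here you start again from the level of the geometries, with an 18.6 kcal/mol reaction energy in electronic energy between the separate, relaxed molecules of the two sides at B3LYP-D3(BJ)/def2-SVP in the gas phase. The first single point gives a 14.5 kcal/mol reaction energy in electronic energy between the separate, relaxed molecules of the two sides at M06-2X/def2-TZVP//B3LYP-D3(BJ)/def2-SVP in the gas phase. From the second you get a 19.5 kcal/mol reaction energy in electronic energy between the separate, relaxed molecules of the two sides at ωB97M-V/def2-TZVP//B3LYP-D3(BJ)/def2-SVP in the gas phase.

Back to the barrier, then, and to the shift for each single point, taken in the same order. For the first, in electronic energy in the gas phase, the change from B3LYP-D3(BJ)/def2-SVP to M06-2X/def2-TZVP//B3LYP-D3(BJ)/def2-SVP raises the barrier, counted from the reactant at its lowest located minimum, by 1.9 kcal/mol. For the second, in electronic energy in the gas phase, the change from B3LYP-D3(BJ)/def2-SVP to ωB97M-V/def2-TZVP//B3LYP-D3(BJ)/def2-SVP raises the barrier, counted from the reactant at its lowest located minimum, by 5.8 kcal/mol.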